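What can be read off the drawing comes first. In `CO[c:2]1[cH:5][cH:4]c(=O)o[cH:8]1` a methoxy group sits on C2. C8 stands next to the ring oxygen and to C2, while C4 stands next to C5 and to the ring carbonyl carbon. In `CO[C:9]#[CH:3]` the methoxy group sits on C9, and C3 carries the terminal hydrogen. The step as drawn joins these two molecules: `CO[c:2]1[cH:5][cH:4]c(=O)o[cH:8]1.CO[C:9]#[CH:3]>>CO[C:2]1=[CH:5][C@@H:4]2C(=O)O[C@H:8]1[CH:3]=[C:9]2OC`. As drawn, from left to right, this step is a Diels-Alder reaction of a 2-pyrone with an alkyne. Two bonds form, C4-C9 and C8-C3. In the drawn product C5-C2 is a double bond and C9-C3 is a double bond, while C4 and C8 are linked through the lactone bridge.

From the structures one would expect the ring to act as the diene, with C4 and C8 as its termini. The forecaster judged C8 to be the more electrophilic end of that diene, and it reasoned that the methoxy group on C9 would make C3 the nucleophilic end of the alkyne. Pairing C3 with C8 and C9 with C4 would match nucleophilic to electrophilic ends, so the forecaster expected C8-C3 to change before C4-C9. The two bonds should still form in one stage, with a single transition state and no distinct intermediate. The forecaster reasoned that disrupting the stabilization of the ring would cost energy, and it argued that the donor on the alkyne and the acceptor character of the diene would lower the barrier. The transition state should lie roughly midway along the path.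

In the discussion that comes next, energies are given in electronic energy at B3LYP-D3(BJ)/def2-SVP in the gas phase, unless something else is named, and a barrier is counted from the complex of the two partners. In the same discussion, the bond orders are of Wiberg's kind, in the IAO basis and the charges are IAO charges.

How many stages does the path run through? The blind forecast that the path would run in one stage holds: the path runs in one stage.

Where does the transition state lie? The transition state comes at 33% of the stretch of the path in which the bonds change. C4-C9 and C8-C3 are the bonds to look at in that structure. 33% into the stretch of the path in which the bonds change, the electronic energy at B3LYP-D3(BJ)/def2-SVP in the gas phase stands at 22.6 kcal/mol above the complex of the two partners; C4-C9 is 2.39 Å long (bond order 0.23), C8-C3 is 2.20 Å long (0.33). The climb comes out as a 24.2 kcal/mol barrier in electronic energy above the complex of the two partners at ωB97M-V/def2-TZVP//B3LYP-D3(BJ)/def2-SVP in the gas phase. The path's own profile has a 22.6 kcal/mol barrier in electronic energy above the complex of the two partners at B3LYP-D3(BJ)/def2-SVP in the gas phase. The blind forecast of 22.0 kcal/mol for the barrier in electronic energy above the complex of the two partners at B3LYP-D3(BJ)/def2-SVP in the gas phase came out 0.6 kcal/mol too low, which counts as a hit. As for where the saddle point stands, the blind forecast that the transition state would be central does not hold: judged by how far the bond changes have come at the transition state, 28% on average (under 40% early, over 60% late), the transition state is early; the per cent of the stretch says where it lies on the way, which is another measure. The blind forecast that C8-C3 would change before C4-C9 along the path has the numbers leaning its way: they put C8-C3 ahead, though not by enough on every measure for a firm call.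

The same two bonds, C4-C9 and C8-C3, are the ones to look at toward the close of the stretch. 96% into the stretch of the path in which the bonds change, the electronic energy at B3LYP-D3(BJ)/def2-SVP in the gas phase stands at 30.7 kcal/mol below the complex of the two partners; C4-C9 is 1.69 Å long (bond order 0.88), C8-C3 is 1.58 Å long (0.96). The point at 96% of that stretch is not the path's end: its energy stands 17.6 kcal/mol above the minimum at the product end of the path. The calculation gives a reaction energy of -48.3 kcal/mol in electronic energy between the minima at the two ends of the path at B3LYP-D3(BJ)/def2-SVP in the gas phase.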